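`C/[CH:6]=[CH:9]\C.[H]/N=[C:1](/C)[NH2:5]`

Student: How far does the barrier of this addition depend on the level at which it is evaluated?

Tutor: Start with the bonds. C1-C9 forms, N5-C6 forms, and C1-N5 breaks. The two molecules are the alkene `C/[CH:6]=[CH:9]\C` and the amidine `[H]/N=[C:1](/C)[NH2:5]`. In the amidine, C1 carries a methyl group, the imine nitrogen and the amino nitrogen N5. In the alkene, C6 and C9 are joined by the double bond, and each bears a methyl group. The product is `[H]/N=[C:1](/C)[C@H:9](C)[C@H:6](C)[NH2:5]`. There C9 is attached to C1 and C6 is attached to N5, so the alkene has been inserted between the amidine carbon and its amino group. C6-C9 drops to a single bond. At the saddle point the reacting atoms C1, N5, C6 and C9 form a ring of four atoms.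

The saddle point and the minima on both sides were optimised at B3LYP-D3(BJ)/def2-SVP. Every other level is a single point on those structures. A word on bookkeeping is needed here: energies are given in electronic energy at B3LYP-D3(BJ)/def2-SVP in the gas phase, unless something else is named, and a barrier is counted from the separated molecules.

Two questions are open. What does going to each of the other levels do to the barrier? And how high is the barrier at each of them?

Take the shifts to begin with, and among them the level that keeps the basis set of the optimisation: set against B3LYP-D3(BJ)/def2-SVP, B3LYP/def2-SVP//B3LYP-D3(BJ)/def2-SVP raises the barrier, counted from the separated molecules, by 7.6 kcal/mol, both in electronic energy in the gas phase. Next comes the level with another name and another basis set: set against B3LYP-D3(BJ)/def2-SVP, M06-2X/def2-TZVP//B3LYP-D3(BJ)/def2-SVP raises the barrier, counted from the separated molecules, by 3.9 kcal/mol, both in electronic energy in the gas phase.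

Now the barriers themselves, in the same order of levels. At the geometry's own level the calculation finds a barrier of 58.2 kcal/mol in electronic energy above the separated molecules at B3LYP-D3(BJ)/def2-SVP in the gas phase. The single points on these structures give a barrier of 65.8 kcal/mol in electronic energy above the separated molecules at B3LYP/def2-SVP//B3LYP-D3(BJ)/def2-SVP in the gas phase. For the remaining level the result is a barrier of 62.1 kcal/mol in electronic energy above the separated molecules at M06-2X/def2-TZVP//B3LYP-D3(BJ)/def2-SVP in the gas phase.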